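Here is the step as drawn: `C=C/[CH:3]=[CH:7]\[CH:5]=[CH:4]/[CH2:8]c1ccc(Cl)cc1>>C=C[CH2:3]/[CH:7]=[CH:5]\[CH:4]=[CH:8]\c1ccc(Cl)cc1`. I look at the ends of the chain. C8 carries a chlorophenyl ring, with the chlorine para to the ring carbon bonded to C8. C8 also carries two hydrogens, and one of them is H8. C3 carries a vinyl group and one hydrogen. Between these two ends stand C7, C5 and C4, each with one hydrogen.

Now the bonds. On the left, C3-C7 and C4-C5 are the double bonds, and C5-C7 is single. The H8-C3 bond forms. The H8-C8 bond breaks. C8-C4 rises to a double bond. C5-C7 rises to a double bond. C4-C5 drops to a single bond. C7-C3 drops to a single bond. So C3 ends with two hydrogens and C8 with one. The new double bond at C8 stands directly on the chlorophenyl ring, and the vinyl group now sits on a saturated carbon.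

The step drawn here, read from left to right, is a [1,5]-sigmatropic hydrogen shift.

I have three questions. How high is the saddle point that carries H8 from C8 to C3? What energy separates the two sides? How far does each answer differ from level to level?

The saddle point and the minima on both sides were optimised at B3LYP-D3(BJ)/def2-SVP. Every other level is a single point on those geometries. I fix the convention now: what follows is electronic energy at B3LYP-D3(BJ)/def2-SVP in the gas phase wherever nothing else is named, with each barrier counted from the reactant at its lowest located minimum.

I begin at the level of the geometries, where the calculation finds a barrier in electronic energy above the reactant at its lowest located minimum at B3LYP-D3(BJ)/def2-SVP in the gas phase that comes to 35.9 kcal/mol. For the two sides it has a reaction energy of 0.8 kcal/mol in electronic energy between the separate, relaxed molecules of the two sides at B3LYP-D3(BJ)/def2-SVP in the gas phase.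

On those same geometries I now get a barrier in electronic energy above the reactant at its lowest located minimum at B3LYP/6-31G(d)//B3LYP-D3(BJ)/def2-SVP in the gas phase that comes to 39.8 kcal/mol. For the two sides I note a reaction energy of -0.1 kcal/mol in electronic energy between the separate, relaxed molecules of the two sides at B3LYP/6-31G(d)//B3LYP-D3(BJ)/def2-SVP in the gas phase. Set against B3LYP-D3(BJ)/def2-SVP, B3LYP/6-31G(d)//B3LYP-D3(BJ)/def2-SVP raises the barrier, counted from the reactant at its lowest located minimum, by 3.9 kcal/mol, both in electronic energy in the gas phase.

On those geometries the saddle point then comes out with a barrier in electronic energy above the reactant at its lowest located minimum at M06-2X/6-311+G(d,p)//B3LYP-D3(BJ)/def2-SVP in the gas phase that comes to 38.7 kcal/mol. The two sides come with a reaction energy of 0.9 kcal/mol in electronic energy between the separate, relaxed molecules of the two sides at M06-2X/6-311+G(d,p)//B3LYP-D3(BJ)/def2-SVP in the gas phase. Set against B3LYP-D3(BJ)/def2-SVP, M06-2X/6-311+G(d,p)//B3LYP-D3(BJ)/def2-SVP raises the barrier, counted from the reactant at its lowest located minimum, by 2.8 kcal/mol, both in electronic energy in the gas phase.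

Still on those geometries, I arrive at a barrier in electronic energy above the reactant at its lowest located minimum at ωB97X-D/def2-SVP//B3LYP-D3(BJ)/def2-SVP in the gas phase that comes to 37.3 kcal/mol. The two sides stand at a reaction energy of 0.9 kcal/mol in electronic energy between the separate, relaxed molecules of the two sides at ωB97X-D/def2-SVP//B3LYP-D3(BJ)/def2-SVP in the gas phase. Set against B3LYP-D3(BJ)/def2-SVP, ωB97X-D/def2-SVP//B3LYP-D3(BJ)/def2-SVP raises the barrier, counted from the reactant at its lowest located minimum, by 1.5 kcal/mol, both in electronic energy in the gas phase.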